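`C[Si](C)(C)[C@@H:6]1[C:5](=O)[CH:9]=[C:8]1C1CC1>>C[Si](C)(C)/[CH:6]=[C:8](\C1CC1)[CH:9]=[C:5]=O`

`C[Si](C)(C)[C@@H:6]1[C:5](=O)[CH:9]=[C:8]1C(F)F>>C[Si](C)(C)/[CH:6]=[C:8](\C(F)F)[CH:9]=[C:5]=O`

Read from left to right, both reactions drawn here are of one class: each is an electrocyclic ring opening of a cyclobutenone to a vinylketene.

The two structures differ at a single position: the cyclopropyl member carries a cyclopropyl ring on C8, and the difluoromethyl member carries a difluoromethyl group on that same atom. The rest of the drawing is common to both. Each reactant has a ring of four carbon atoms: C5 is the carbonyl carbon, C6 bears one hydrogen and the trimethylsilyl group, C8 bears the varied group, and C9 bears one hydrogen. The ring's double bond joins C8 and C9. In both reactions one bond breaks, C5-C6, and the ring opens to a chain; no new bond joins atoms that were apart. C5-C9 rises to a double bond, C8-C6 rises to a double bond, and C9-C8 drops to a single bond. The varied group stands on an atom that keeps all three of its neighbours: C8 stays bonded to C6, C9 and the group, and it lies next to C6, one end of the breaking bond. Each product is an open chain in which C6, with its trimethylsilyl group, is double-bonded to C8, and C8 carries the varied group and C9, which is double-bonded to C5, the ketene carbon bearing the oxygen.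

The kind of energy and the medium stay the same throughout: electronic energy, in the gas phase; each structure is the one optimised at B3LYP-D3(BJ)/def2-SVP, whatever the level of its energy; two barriers that lie 1.0 kcal/mol or less apart count as too close to call; a barrier means, for both members, the height above the reactant at its lowest located minimum.

The cyclopropyl member's barrier stands at 24.4 kcal/mol and the difluoromethyl member's at 26.1 kcal/mol at B3LYP/def2-SVP; the gap is 1.7 kcal/mol, and the lower barrier is the cyclopropyl member's.

At B3LYP-D3(BJ)/def2-SVP one finds a barrier of 25.1 kcal/mol for the cyclopropyl member and of 26.1 kcal/mol for the difluoromethyl member; at 1.0 kcal/mol apart the two are too close to call.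

The change from B3LYP/def2-SVP to B3LYP-D3(BJ)/def2-SVP moves the cyclopropyl member's barrier by +0.7 kcal/mol and the difluoromethyl member's by 0.0 kcal/mol; the gap between the two, counted as the difluoromethyl member's barrier less the cyclopropyl member's, changes from +1.7 kcal/mol to +1.0 kcal/mol, by 0.7 kcal/mol.

Across 350 counted pairs of 307 reactions in this class, a barrier's move has a median size of 0.6 kcal/mol, a gap's move one of 0.3 kcal/mol, and eight of ten gaps move by no more than 0.7 kcal/mol; of the 221 pairs whose gap is called at B3LYP/def2-SVP, the order at B3LYP-D3(BJ)/def2-SVP is the same in 211, the reverse in none and too close to call in 10; this pair is among those counted.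

If a further pair of this class is in question, the gap at B3LYP-D3(BJ)/def2-SVP is usually found within 0.7 kcal/mol of the gap at B3LYP/def2-SVP; a barrier by itself moves by 0.6 kcal/mol in the median, at least twice as far as a gap (0.3 kcal/mol); the 0.7 kcal/mol comes from the spread of the gaps' moves and says nothing of the error of either level.

This pair's gap moves by 0.7 kcal/mol, within the allowance of 0.7 kcal/mol; and the order that is called at B3LYP/def2-SVP cannot be called at B3LYP-D3(BJ)/def2-SVP.

How often such an estimate holds was counted on some computed cases of the class; for further cases it may hold less often.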